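`c1ccc(C[N:7]=[N+:4]=[N-:6])cc1.C[C:2]1=[CH:5]C1>>C[C@@:2]12C[C@@H:5]1[N:6]=[N:4][N:7]2Cc1ccccc1`

`CC[N:7]=[N+:4]=[N-:6].C[C:2]1=[CH:5]C1>>CC[N:7]1[N:4]=[N:6][C@@H:5]2C[C@:2]12C`

One class holds both reactions shown: taken from left to right as drawn, either one is a 1,3-dipolar cycloaddition of an azide to an alkene.

The benzyl member and the ethyl member share one alkene on the left-hand side: a three-membered carbon ring with a methyl group on C2, a hydrogen on C5 and a double bond between these two atoms. Beside it stands in each case an azide, a chain of three nitrogens, N7, N4 and N6, with the formal positive charge on N4 and the formal negative charge on N6. The right-hand side of each reaction holds one neutral bicyclic molecule. Its five-membered ring runs through N7, N4, N6, C5 and C2, and shares the C2-C5 edge with the three-membered carbon ring. Two bonds stand on the right-hand side that the left-hand side lacks, N7-C2 and N6-C5. C2-C5 drops to a single bond, and N7-N4 drops to a single bond. The one group that is changed is the substituent on N7: a benzyl group in the benzyl member, an ethyl group in the ethyl member. On each side it stands directly on N7, an atom whose bonds change; its phenyl ring or its methyl group lies one carbon further off.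

Lower means more negative or less positive, and a lower member is named only where the two differ by more than 1.0 kcal/mol; only the level changes; the reaction energies stay electronic and in the gas phase; at neither level is a structure relaxed again: reactants and products stand as optimised at B3LYP-D3(BJ)/def2-SVP; both reaction energies are defined alike: the difference between the separate, relaxed molecules of the two sides, with the left-hand side subtracted.

At M06-2X/def2-TZVP, -52.1 kcal/mol is computed as the reaction energy of the benzyl member, -51.0 kcal/mol as that of the ethyl member: the benzyl member is lower in reaction energy by 1.1 kcal/mol.

At ωB97M-V/def2-TZVP the reaction energy of the benzyl member is -56.5 kcal/mol and that of the ethyl member -55.1 kcal/mol; the two differ by 1.4 kcal/mol, with the benzyl member the lower.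

On paper, the ethyl member's reaction forwards and the benzyl member's backwards add up to an exchange, whose energy is the ethyl member's reaction energy less the benzyl member's.

The benzyl member's reaction energy shifts by -4.4 kcal/mol between M06-2X/def2-TZVP and ωB97M-V/def2-TZVP; the ethyl member's shifts by -4.1 kcal/mol; the difference between the two changes by 0.3 kcal/mol, from +1.1 kcal/mol to +1.4 kcal/mol.

For this class the count runs over 490 pairs, which draw on 505 reactions: the median sizes are 3.4 kcal/mol for the shift of a reaction energy and 0.2 kcal/mol for the change of a difference; in eight pairs out of ten the change stays at 0.4 kcal/mol or less; a lower member is named at M06-2X/def2-TZVP in 333 pairs; at ωB97M-V/def2-TZVP that member stays lower in 317, gives way in none, and the call is too close in 16; this pair is part of that count.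

If a further pair from the class is to be judged, take the difference as it stands at M06-2X/def2-TZVP and use that value at ωB97M-V/def2-TZVP: eight pairs out of ten stay within 0.4 kcal/mol; the lower member stays the lower in 317 of 333 pairs that can be ranked; for a single reaction energy the median shift is 3.4 kcal/mol, two times the difference's 0.2 kcal/mol or more; the counts compare one setting with the other and give no verdict on either level.

Held against that rule, this pair's difference changes by 0.3 kcal/mol, within the rule's 0.4 kcal/mol; and the benzyl member keeps the lower reaction energy from M06-2X/def2-TZVP to ωB97M-V/def2-TZVP.

How often such an estimate holds was counted on some computed cases of the class; for further cases it may hold less often.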